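Bonds to make and break, by atom label, in this reaction: `O=[C:2]=[CH:4]/[CH:9]=[CH:8]\[CH:6]=[CH:5]\c1ccccn1>>O=[C:2]1[CH:4]=[CH:9][CH:8]=[CH:6][C@@H:5]1c1ccccn1`.

As drawn, from left to right, this step is a six-electron ring closure of a dienylketene to a cyclohexa-2,4-dienone.

C2-C5 forms, and this new bond closes the ring. The drawing has no bond that breaks outright; what remains is a swap of double and single bonds along the chain. C2-C4 drops to a single bond. C4-C9 rises to a double bond. C9-C8 drops to a single bond. C8-C6 rises to a double bond. C6-C5 drops to a single bond.

On the left stands an open-chain ketene, `O=[C:2]=[CH:4]/[CH:9]=[CH:8]\[CH:6]=[CH:5]\c1ccccn1`. C2 is its central ketene carbon, double-bonded to the oxygen and to C4, and the carbon chain runs from C4 through C9, C8 and C6 to C5. C4 and C6 are drawn cis across C9-C8. On the right stands a cyclic ketone, `O=[C:2]1[CH:4]=[CH:9][CH:8]=[CH:6][C@@H:5]1c1ccccn1`, with a six-membered all-carbon ring and its carbonyl at C2.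

At the other reacting atom, C5 carries a hydrogen and a pyridine ring, joined through the ring carbon next to the nitrogen. In the reactant C5 is an alkene carbon. In the product it is a saturated ring carbon and a stereocentre, drawn with one definite configuration, and it sits directly beside the carbonyl carbon C2.

Geometries, harmonic frequencies and energies are all computed at B3LYP-D3(BJ)/def2-SVP in the gas phase; both reaction energies are differences between the reactant and the product, each at its lowest located minimum, product side less reactant side; in this class one molecule becomes another. In electronic energy the reaction energy is -16.8 kcal/mol, with zero-point energy -15.0 kcal/mol: this step's correction comes to +1.8 kcal/mol. The correction is a change in zero-point energy, the energy that every vibration keeps even at absolute zero: no molecule is gained or lost here, so the correction reflects stiffer or softer vibrations, not more or fewer of them. Over 14,077 computed steps of every class in which one molecule becomes another (up to 26 non-hydrogen atoms), 0.0 kcal/mol is the median correction, and from -0.9 kcal/mol to +1.8 kcal/mol lie four in five; where no class is known, nothing is added to the electronic reaction energy; keep a margin of 1.8 kcal/mol. +1.8 kcal/mol is the median correction of 127 counted steps of this one class; four in five of them lie from +1.6 kcal/mol to +2.3 kcal/mol; this step lies inside that range. On a further step of the class the estimate of the reaction energy with zero-point energy is its electronic reaction energy plus 1.8 kcal/mol, give or take 0.5 kcal/mol, that range's farthest reach from its median; such a margin covers the correction alone and says nothing of how accurate either reaction energy is. On this step the coarser rule adds nothing: -16.8 kcal/mol against -15.0 kcal/mol computed, 1.8 kcal/mol apart, inside the coarser rule's margin of 1.8 kcal/mol. The class's rule on this step: -16.8 kcal/mol plus 1.8 kcal/mol gives -15.0 kcal/mol, which is the computed value to the tenth; on this step the class's rule is the closer of the two.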